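`Cc1cccc[c:2]1[O:9][C:6](C)=[S:1]`

Two bonds have to be made and broken here, C2-S1 and C2-O9, and you want to know which is which. Take the reaction as drawn: `Cc1cccc[c:2]1[O:9][C:6](C)=[S:1]>>Cc1cccc[c:2]1[S:1][C:6](C)=[O:9]`. As drawn, from left to right, this step is a 1,3 shift of an aryl group from oxygen to sulfur in O-aryl thiono compounds.

What is the molecule on the left? A benzene ring carries a methyl group on one carbon, and the ring carbon right beside it, C2, is bonded to O9. O9 links the ring to C6, and C6 has a double bond to the sulfur atom S1 and a single bond to a methyl group. S1 is bonded to C6 alone. And the molecule on the right? It is a thioester: C2 is bonded to S1, S1 links the ring to C6, and C6 has a double bond to O9 and a single bond to its methyl group. O9 is bonded to C6 alone.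

Which bond is new on the product side? C2-S1 forms. Which one is gone? C2-O9 breaks. What happens in the pair at C6? O9-C6 rises to a double bond, and C6-S1 drops to a single bond. And what does C2 carry? It has two ring neighbours, one of them bearing the methyl group, and it has no hydrogen.

One set of geometries, optimised at B3LYP-D3(BJ)/def2-SVP, serves both levels; each reaction energy is taken between the reactant and the product, each at its lowest located minimum; all energies are electronic energies in the gas phase. This step's reaction energy reads -10.5 kcal/mol at B3LYP-D3(BJ)/def2-SVP and -11.5 kcal/mol at ωB97M-V/def2-TZVP: a shift of -1.0 kcal/mol. Over 253 counted steps of this class, shifts run from -1.9 kcal/mol to -1.0 kcal/mol in eight cases of ten, with a median of -1.4 kcal/mol; this step is among those counted and lies at the upper end of that span. For a further step in this class, take 1.4 kcal/mol off the value at B3LYP-D3(BJ)/def2-SVP, and the result estimates that step's reaction energy at ωB97M-V/def2-TZVP, give or take 0.5 kcal/mol, as far as that span reaches from the median; it is the shift's spread that the margin measures: how near either level comes to the true value is another matter. This step by the rule: -10.5 kcal/mol less 1.4 kcal/mol comes to -11.9 kcal/mol; the calculation at ωB97M-V/def2-TZVP has -11.5 kcal/mol, 0.4 kcal/mol away, inside the margin; without the median shift the two values lie 1.0 kcal/mol apart.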